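What has to happen to the ring in `COC[C:4]1=[CH:5][CH2:3][S:1](=O)(=O)[C@H:6]1C>>COC/[C:4]([CH:5]=[CH2:3])=[CH:6]\C.O=[S:1]=O`, and how high is the barrier to it?

Start with the bonds, by their labels. C3-S1 breaks and C6-S1 breaks; those are the two bonds that have to go, and the drawing shows no new connection between atoms that were apart. The other changes are changes of bond order within the carbon framework: C3-C5 rises to a double bond, C4-C6 rises to a double bond, and C5-C4 drops to a single bond.

Now read the reactant as drawn, `COC[C:4]1=[CH:5][CH2:3][S:1](=O)(=O)[C@H:6]1C`. It is a five-membered ring, and going round it you meet S1, C3, C5, C4 and C6, then S1 again. S1 carries two doubly bonded oxygen atoms. The ring's one carbon-carbon double bond lies between C4 and C5. C4 also bears the methoxymethyl group, C6 bears the methyl group and one hydrogen, C5 has one hydrogen and C3 has two. C6 is the stereocentre of the drawn ring.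

Follow the atoms from there. Take S1 out with its two oxygen atoms and it leaves as `O=S=O`, sulfur dioxide. What stays behind is an open chain of four carbon atoms, C3, C5, C4 and C6, whose two end atoms have each parted from sulfur. Each end now needs a new bonding partner, and its neighbour in the chain provides it, with the double bond of the ring being given up in exchange. The result is the diene `[CH2:3]=[CH:5]/[C:4](=[CH:6]/C)COC`. C3 is its methylene end, the methoxymethyl group stays on C4, and the methyl group stays on C6, which is now a doubly bonded carbon and no longer a stereocentre.

So much the drawings give; the height of the barrier takes a calculation.

No structure was relaxed in a solvent: each number there rests on single points at the gas-phase geometries and is set against the gas phase; energies are electronic, at B3LYP-D3(BJ)/def2-SVP, the barrier counted from the minimum at the reactant end of the path; 0.5 kcal/mol or less counts as about the same. In the calculation the step has a barrier of 18.6 kcal/mol in the gas phase. In acetonitrile the conductor-like model raises the barrier by 1.6 kcal/mol and SMD raises it by 1.4 kcal/mol. In toluene the conductor-like model raises the barrier by 0.9 kcal/mol and SMD raises it by 0.7 kcal/mol. Of the two solvents in the conductor-like model, acetonitrile gives the higher barrier, by 0.7 kcal/mol. By charge is meant the IAO charge. The labelled atoms are the ring atoms as drawn, S1, C3, C4, C5 and C6: C3-S1 and C6-S1 break, C3-C5 and C4-C6 rise to double bonds, and C5-C4 drops to a single bond. Signs aside, the labelled atoms bear 0.65 e less charge at the transition state than at the reactant end of the path. Take 100 steps computed alike whose labelled atoms bear over 0.10 e less charge, signs aside, at the transition state: acetonitrile in the conductor-like model lowers the barrier in 31 of them, leaves it about the same in 35 and raises it in 34; this step is among the 34 with the higher barrier; in SMD acetonitrile raises this step's barrier. This step's gas-phase barrier is better taken from ωB97M-V/def2-TZVP, which on the same geometries gives 33.2 kcal/mol.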